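`Fc1cc(F)cc([C:6]([CH:4]=[C:10]=[O:2])=[O:8])c1.C[C:3]#[CH:1]`

Groups first. The ketene carbon C10 carries O2 and is bound to C4. C4 bears one hydrogen and links C10 to C6. C6 carries the carbonyl oxygen O8 and the difluorophenyl ring. On the alkyne, C1 holds the terminal hydrogen and C3 holds the methyl group. The whole step as drawn: `Fc1cc(F)cc([C:6]([CH:4]=[C:10]=[O:2])=[O:8])c1.C[C:3]#[CH:1]>>C[c:3]1[o:8][c:6](-c2cc(F)cc(F)c2)[cH:4][c:10](=[O:2])[cH:1]1`. As drawn, from left to right, this step is a [4+2] cycloaddition of an alpha-oxoketene with an alkyne to a 4H-pyran-4-one. Two bonds form: O8-C3 and C10-C1. C6-C4 rises to a double bond. O8-C6 drops to a single bond, and so does C4-C10, while C1-C3 drops from a triple to a double bond. The product holds a six-membered ring.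

What should this cost? The forecaster reasoned that the polarized ketene would be a reactive partner. It reasoned that the alkyne would be a sluggish one. It thought that a bimolecular path would pay an entropic and distortion price. It concluded that the barrier would reflect both sides.

And what should the step release? The forecaster reasoned that two new single bonds would replace one alkyne pi bond and the weak pi system of the ketene. It thought that destroying a ketene should be favourable on its own, and that the delocalized ring with its strong carbonyl should add to that. It concluded that the step would be exothermic.

Now I need energies. What follows is electronic energy at ωB97M-V/def2-TZVP on geometries from B3LYP-D3(BJ)/def2-SVP in the gas phase wherever nothing else is named, with each barrier counted from the separated molecules. The calculation gives a barrier in electronic energy above the separated molecules at ωB97M-V/def2-TZVP//B3LYP-D3(BJ)/def2-SVP in the gas phase that comes to 19.4 kcal/mol. The blind forecast of 22.0 kcal/mol for the barrier in electronic energy above the separated molecules at ωB97M-V/def2-TZVP//B3LYP-D3(BJ)/def2-SVP in the gas phase came out 2.6 kcal/mol too high.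

I commit to that as my starting value and go through the kinds of energy one at a time. Next I take a barrier in electronic energy with zero-point energy above the separated molecules at ωB97M-V/def2-TZVP//B3LYP-D3(BJ)/def2-SVP in the gas phase that comes to 20.2 kcal/mol.

The enthalpy of activation is the energy of the saddle point minus that of the separated molecules, with zero-point energy, thermal energy and the pressure-volume term included. For this step I write down a barrier in enthalpy above the separated molecules at ωB97M-V/def2-TZVP//B3LYP-D3(BJ)/def2-SVP in the gas phase that comes to 19.7 kcal/mol.

Free energy comes next, with a barrier in free energy (harmonic, 1 atm) above the separated molecules at ωB97M-V/def2-TZVP//B3LYP-D3(BJ)/def2-SVP in the gas phase that comes to 31.7 kcal/mol. Going from electronic energy to free energy (harmonic, 1 atm) at B3LYP-D3(BJ)/def2-SVP in the gas phase raises the barrier, counted from the separated molecules, by 12.3 kcal/mol. The low modes get their own treatment in a barrier in free energy (low modes after Grimme, 1 atm) above the separated molecules at ωB97M-V/def2-TZVP//B3LYP-D3(BJ)/def2-SVP in the gas phase that comes to 32.2 kcal/mol. The standard state changes in a barrier in free energy (harmonic, 1 M) above the separated molecules at ωB97M-V/def2-TZVP//B3LYP-D3(BJ)/def2-SVP in the gas phase that comes to 29.8 kcal/mol. Both changes meet in a barrier in free energy (low modes after Grimme, 1 M) above the separated molecules at ωB97M-V/def2-TZVP//B3LYP-D3(BJ)/def2-SVP in the gas phase that comes to 30.3 kcal/mol.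

Where does the step lead? The path has a -58.2 kcal/mol reaction energy in electronic energy between the minima at the two ends of the path at B3LYP-D3(BJ)/def2-SVP in the gas phase. The same path also has a -53.7 kcal/mol reaction energy in electronic energy between the minima at the two ends of the path at ωB97M-V/def2-TZVP//B3LYP-D3(BJ)/def2-SVP in the gas phase. The two sides have a -57.6 kcal/mol reaction energy in electronic energy between the separate, relaxed molecules of the two sides at ωB97M-V/def2-TZVP//B3LYP-D3(BJ)/def2-SVP in the gas phase. The blind forecast of -55.0 kcal/mol for the reaction energy in electronic energy between the separate, relaxed molecules of the two sides at ωB97M-V/def2-TZVP//B3LYP-D3(BJ)/def2-SVP in the gas phase came out 2.6 kcal/mol too high.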